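In the diene `[CH2:1]=[CH:4][C:6](=[CH2:3])C#N` the cyano group sits on C6, an inner carbon that stands between the methylene end C3 and the vinyl unit made of C4 and C1. In the aldehyde `[O:8]=[CH:9]c1cccs1` the carbonyl carbon C9 carries a thiophene ring and is doubly bonded to O8. The product `N#C[C:6]1=[CH:4][CH2:1][O:8][C@@H:9](c2cccs2)[CH2:3]1` is a six-membered ring with one oxygen atom. On the way to it C3-C9 forms and C1-O8 forms, C6-C4 rises to a double bond, and each of C3-C6, C4-C1 and C9-O8 drops to a single bond. At the transition state the reacting atoms form a ring of six atoms, in the endo arrangement.

From the structures alone, the forecaster reasoned that the cyano group pulls electron density out of the diene. It reasoned that this works against addition to an aldehyde, and that the electronic pairing is mismatched. With no Lewis acid present, the barrier was expected to lie above that of an all-carbon cycloaddition with a good pairing of partners. For the reaction energy, the forecaster argued that two pi bonds are traded for two sigma bonds and that the new ring forms without penalty. It expected the lost conjugation of the diene and of the thiophene with the carbonyl group to reduce the gain.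

For the energies that come now, the level is ωB97M-V/def2-TZVP//B3LYP-D3(BJ)/def2-SVP in the gas phase and the energies are given in electronic energy, unless something else is named; a barrier is counted from the separated molecules. The saddle point stands at a barrier in electronic energy above the separated molecules at ωB97M-V/def2-TZVP//B3LYP-D3(BJ)/def2-SVP in the gas phase that comes to 26.9 kcal/mol. On this height, the blind forecast of 27.0 kcal/mol for the barrier in electronic energy above the separated molecules at ωB97M-V/def2-TZVP//B3LYP-D3(BJ)/def2-SVP in the gas phase came out 0.1 kcal/mol too high, which counts as a hit. The blind forecast of -22.0 kcal/mol for the reaction energy in electronic energy between the separate, relaxed molecules of the two sides at ωB97M-V/def2-TZVP//B3LYP-D3(BJ)/def2-SVP in the gas phase came out 1.7 kcal/mol too high, which counts as a hit.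

The same saddle point yields other numbers when the kind of energy changes. As the first correction, going from electronic energy to electronic energy with zero-point energy at B3LYP-D3(BJ)/def2-SVP in the gas phase raises the barrier, counted from the separated molecules, by 1.7 kcal/mol. The enthalpy of activation is the heat content of the saddle point minus that of the reactants, thermal terms included. For this step, going from electronic energy to enthalpy at B3LYP-D3(BJ)/def2-SVP in the gas phase moves the barrier, counted from the separated molecules, by 0.8 kcal/mol, which counts as about the same. Next in the series comes a barrier in free energy (harmonic, 1 atm) above the separated molecules at ωB97M-V/def2-TZVP//B3LYP-D3(BJ)/def2-SVP in the gas phase that comes to 41.9 kcal/mol. With the other treatment of the low modes the calculation has a barrier in free energy (low modes after Grimme, 1 atm) above the separated molecules at ωB97M-V/def2-TZVP//B3LYP-D3(BJ)/def2-SVP in the gas phase that comes to 42.8 kcal/mol. Changing the standard state leads to a barrier in free energy (harmonic, 1 M) above the separated molecules at ωB97M-V/def2-TZVP//B3LYP-D3(BJ)/def2-SVP in the gas phase that comes to 40.1 kcal/mol.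

The remaining choice is the level of theory: keeping the structures of the saddle point and of the minima on both sides as B3LYP-D3(BJ)/def2-SVP gave them, the barrier in electronic energy above the separated molecules in the gas phase is 20.9 kcal/mol at B3LYP-D3(BJ)/def2-SVP, 20.9 kcal/mol at B3LYP-D3(BJ)/6-31G(d), 18.6 kcal/mol at PBE0-D3(BJ)/def2-SVP, 22.0 kcal/mol at PBE0-D3(BJ)/def2-TZVP and 26.9 kcal/mol at ωB97M-V/def2-TZVP.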